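`C[C:7](C)=[S+:4][O-:2].c1cc([C:8]#[CH:1])co1`

Two methyl groups sit on C7 of the sulfine `C[C:7](C)=[S+:4][O-:2]`, and a furan ring sits on C8 of the alkyne `c1cc([C:8]#[CH:1])co1`; the product as drawn is `C[C:7]1(C)[S:4][O:2][CH:1]=[C:8]1c1ccoc1`. The step drawn here, read from left to right, is a 1,3-dipolar cycloaddition of a sulfine (a thiocarbonyl oxide) to an alkyne. In the sulfine, C7 is double-bonded to S4 and S4 is single-bonded to O2; S4 carries a formal positive charge and O2 a formal negative one. The alkyne has a triple bond between C8 and C1. C8 bears the furan ring, attached through a ring carbon that has no bond to the ring oxygen, and C1 is the terminal carbon, bearing a hydrogen. Two bonds form: C7-C8 joins the dimethyl-substituted carbon to the furan-bearing alkyne carbon, and O2-C1 joins the sulfine oxygen to the terminal alkyne carbon. C7-S4 drops to a single bond, and C8-C1 is a double bond in the product. The product is a five-membered ring of C7, S4, O2, C1 and C8, drawn with no formal charges. All barriers rest on electronic energies from B3LYP-D3(BJ)/def2-SVP; no structure was relaxed in a solvent model: each such model acts on the gas-phase geometries as they are; every barrier is taken from the separated molecules. This step's barrier stands at 13.9 kcal/mol in the gas phase and at 18.0 kcal/mol in a conductor-like polarizable continuum model of acetonitrile: the change of medium shifts the barrier by +4.1 kcal/mol. Across the 695 steps counted in this class, the median shift of the barrier is +3.1 kcal/mol; eight of ten lie between +1.5 kcal/mol and +4.2 kcal/mol; this step is one of the counted; it lies within that span. If a further step of this class is in question, the barrier in the conductor-like model of acetonitrile is estimated as the one in the gas phase plus 3.1 kcal/mol, in most cases within 1.6 kcal/mol, the farthest that the span runs from its median; the margin is on the shift alone, not on how true the continuum model is; at 1.6 kcal/mol the margin is over half of the median's 3.1 kcal/mol: the rule says which way the barrier shifts rather than how far. With this step's own numbers the rule reads 13.9 kcal/mol plus 3.1 kcal/mol, or 17.0 kcal/mol, beside 18.0 kcal/mol computed in the conductor-like model of acetonitrile; the gap, 1.0 kcal/mol, lies inside the margin; without the 3.1 kcal/mol of the rule the gap is 4.1 kcal/mol.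

How often such an estimate holds was counted on some computed cases of the class; for further cases it may hold less often.

The def2-SVP basis is too small for the bonds of oxidised sulfur. On the same geometries the more reliable ωB97M-V/def2-TZVP gives this step a gas-phase barrier of 24.7 kcal/mol.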